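`Cc1ccc[n:4]c1.C1CC1[C:8](=[O:5])[O:2][OH:1]`

N4 is the ring nitrogen of `Cc1ccc[n:4]c1`, flanked by two ring carbons that each carry a hydrogen, with the methyl group on the next carbon along one side. The other partner, `C1CC1[C:8](=[O:5])[O:2][OH:1]`, has a three-membered carbon ring on the carbonyl carbon C8. C8 carries O5 as its double-bonded oxygen and O2 by a single bond, O2 is tied to O1, and O1 ends in H1. Drawn in full: `Cc1ccc[n:4]c1.C1CC1[C:8](=[O:5])[O:2][OH:1]>>Cc1ccc[n+:4]([O-:1])c1.C1CC1[C:8]([OH:5])=[O:2]`. As drawn, from left to right, this step is an oxidation of a pyridine at nitrogen to its N-oxide by a peracid. Two bonds form and two break. At the nitrogen, N4-O1 forms and O1-O2 breaks. The hydrogen changes partner: O1-H1 breaks and H1-O5 forms. Around C8, O2-C8 rises to a double bond and C8-O5 drops to a single bond. New in the products: N4 bears O1, with a formal positive charge on N4 and a formal negative charge on O1, and C8 is now the carbon of a carboxylic acid whose hydroxyl oxygen is O5. The geometries come from B3LYP-D3(BJ)/def2-SVP; the barriers, electronic energies in the gas phase, count from the separated molecules. From B3LYP-D3(BJ)/def2-SVP to ωB97M-V/def2-TZVP this step's barrier goes from 11.5 kcal/mol to 21.9 kcal/mol: by +10.4 kcal/mol. Its class, 58 steps computed alike, has a median of +10.6 kcal/mol for that change, with eight of ten from +10.1 kcal/mol to +12.0 kcal/mol: this step lies inside that span. The barrier at ωB97M-V/def2-TZVP of a next step computed alike is estimated by its barrier at B3LYP-D3(BJ)/def2-SVP with the class's median added, give or take 1.4 kcal/mol: no fewer than eight of ten counted steps lay within the allowance. If nothing is added, this step's barrier at B3LYP-D3(BJ)/def2-SVP is 10.4 kcal/mol off the one at ωB97M-V/def2-TZVP; counting the median in, the sum is 22.1 kcal/mol, the distance 0.2 kcal/mol: within the allowance. None of the 58 steps counted is this step.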